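Read the groups off the drawing: `CO[C:8]1=[CH:2]C[CH:4]=[CH:7]1.N#C[C:9]#[CH:6]>>CO[C:8]1=[CH:7][C@H:4]2C[C@@H:2]1[CH:6]=[C:9]2C#N`. One molecule is a cyclopentadiene, a ring of five atoms with a methoxy group on C8. C8 is an inner carbon of the diene, and its neighbour C2 is one end of that diene. The double bonds are C2-C8 and C7-C4, and C8-C7 is the single bond between them. C2 and C4, the two diene ends, each bear one hydrogen and are linked through the ring's methylene group. The other molecule is cyanoacetylene: a triple bond C6-C9 with a cyano group on C9 and a hydrogen on C6. Two bonds form as the triple bond adds across the diene ends: C2-C6 closes on one side and C4-C9 on the other. C2-C8 and C7-C4 each drop to a single bond, C8-C7 rises to a double bond, and C6-C9 goes from a triple to a double bond. What is new in the product is a ring of six atoms, and C2 and C4 now each carry four single bonds, one of them to hydrogen.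

Of this reaction's class 36 reactions are computed by us and summarised on a card (the numbers of one class's reactions, counted together); each is, as drawn, a Diels-Alder reaction with an alkyne as the dienophile; without exception they pair cyanoacetylene or dicyanoacetylene with a cyclopentadiene or a furan that bears one group, or with a 1,3-butadiene that bears one or two groups; each holds 10 to 11 non-hydrogen atoms in all. Energies are electronic energies at ωB97M-V/def2-TZVP//B3LYP-D3(BJ)/def2-SVP in the gas phase; a barrier counts from the separated molecules. The card's barriers: median 17.5 kcal/mol; eight in ten from 15.7 kcal/mol to 22.2 kcal/mol. On its own members, one left out at a time, the card's estimate errs by 2.0 kcal/mol on the mean and stays within two kcal/mol for 64% of them. Made without this reaction, the estimate is 17.5 kcal/mol. The barrier that the calculation finds for this reaction is 16.3 kcal/mol. Held against the range that eight in ten of the card's barriers fill, this barrier lies inside it. By 1.2 kcal/mol the estimate is too high: a miss smaller than the card's mean error, 2.0 kcal/mol. For the two forming bonds the card keeps two counts: one of the shorter and one of the longer in each reaction; at the saddle point, the card has the shorter forming bond (C2-C6 here) between 1.97 Å and 2.21 Å in eight of ten reactions and estimates 2.07 Å; calculated: 2.02 Å; the card has the longer forming bond (C4-C9 here) between 2.37 Å and 2.76 Å in eight of ten reactions and estimates 2.50 Å; calculated: 2.72 Å.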